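Question: how does the acetyl group in `C[C:8](=O)[N:7](N)[C:6](O)=[O:5]` travel from nitrogen to oxygen to give `C[C:8](=O)[O:5]/[C:6](O)=[N:7]/N`, where on the path does the transition state lie, and how high is it?

Start with what the drawn structures show. N7 carries three groups: an amino group, the acetyl carbon C8 and the carboxyl carbon C6. C8 bears a methyl group and its own carbonyl oxygen. C6 bears a hydroxyl group and the carbonyl oxygen O5. In the product the acetyl group sits on O5, so C8-O5 forms and N7-C8 breaks. N7-C6 rises to a double bond, and C6-O5 drops to a single bond. The reacting atoms N7, C8, O5 and C6 form a ring of four atoms at the transition state.

What would one expect from the structures alone? The forecaster pictured O5 as the attacking atom and C8 as the atom under attack. It reasoned that addition should come before elimination, so that the new bond to oxygen would be largely made before the nitrogen would let go. The forecaster expected a flat region behind the saddle point in which the nitrogen would depart, and it reasoned that this would count as two stages. The forecaster judged the four-membered ring to be costly, the oxygen a weak attacker and the nitrogen a poor leaving group, so it expected a high barrier. The forecaster thought the product should be the less stable arrangement, so the transition state should come late.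

Now follow the path from the reactant end. Two conventions are needed: energies are given in electronic energy at B3LYP-D3(BJ)/def2-SVP in the gas phase, unless something else is named, and a barrier is counted from the minimum at the reactant end of the path, and charges are IAO charges and bond orders are Wiberg bond orders in the IAO basis. The thing to look at near the start is the distance between O5 and the acetyl carbon, beside the bond that still holds the acetyl group on nitrogen: 1% into the stretch of the path in which the bonds change, the electronic energy at B3LYP-D3(BJ)/def2-SVP in the gas phase stands at 9.1 kcal/mol above the minimum at the reactant end of the path; C8-O5 is 2.75 Å long (bond order 0.00), N7-C8 is 1.44 Å long (0.96).

Next look for the place where each of the two bonds is midway through its change. In the calculation N7-C8 reaches half of its change at 59% of the stretch of the path in which the bonds change, and C8-O5 reaches half of its change at 67% of that stretch. On the sequence: the blind forecast that C8-O5 would change before N7-C8 along the path has the numbers leaning against it: they put N7-C8 ahead, though not by enough on every measure for a firm call. On the course of the path as a whole: the forecast that the path would run in two stages does not hold: along the path the bonds change in one stage.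

Where is the top of the path? The calculation finds that the transition state lies at 65% of the stretch of the path in which the bonds change. On its position: the blind forecast that the transition state would be late does not hold: judged by how far the bond changes have come, the transition state is central.

How high is it? The calculation gives a barrier of 46.2 kcal/mol in electronic energy above the minimum at the reactant end of the path at B3LYP-D3(BJ)/def2-SVP in the gas phase. A single-point energy on the same geometry gives a barrier of 44.5 kcal/mol in electronic energy above the minimum at the reactant end of the path at ωB97M-V/def2-TZVP//B3LYP-D3(BJ)/def2-SVP in the gas phase. On the height: the blind forecast of 40.0 kcal/mol for the barrier in electronic energy above the minimum at the reactant end of the path at B3LYP-D3(BJ)/def2-SVP in the gas phase came out 6.2 kcal/mol too low.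

What remains is the product end, where the same two distances are to be checked again, now with the acetyl group on oxygen: 100% into the stretch of the path in which the bonds change, the electronic energy at B3LYP-D3(BJ)/def2-SVP in the gas phase stands at 30.6 kcal/mol above the minimum at the reactant end of the path; C8-O5 is 1.43 Å long (bond order 0.85), N7-C8 is 2.55 Å long (0.03).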